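The ring of atoms in which the bonds change is read from the labelled reaction `C[C:3](C)([OH:1])[C:8](=O)[O:9]O>>C[C:3](C)([O:9]O)[C:8](=O)[OH:1]`. The steps classed with this one are steps that start from one molecule, taken from two public data sets and computed anew; they share one pattern of bonds with it: two carbon-oxygen bonds form and two carbon-oxygen bonds break. For the class it counts which bonds change and which of them share an atom, nothing else in the molecule; no member has more than 9 non-hydrogen atoms. The reactant is a peroxy acid with a hydroxyl group on the carbon next to its carbonyl. That carbon is C3, a saturated centre with no hydrogen: it bears two methyl groups and the hydroxyl oxygen O1, and it is bonded to C8. C8 is the carbonyl carbon, with its doubly bonded oxygen and a single bond to O9. O9 is the inner oxygen of the peroxy unit, bonded onward to a terminal oxygen that carries a hydrogen. No atom in either structure has a formal charge. At the saddle point, C3, O1, C8 and O9 form a ring of four atoms, in that order, with C3 and C8 joined across it. C3-O1 breaks and C8-O9 breaks. C3-O9 forms and C8-O1 forms. The product is a carboxylic acid: C3 now bears a hydroperoxy group through O9, and C8 bears O1 with its hydrogen as the acid's hydroxyl group. In this class one molecule passes through the saddle point; level, geometries and harmonic frequencies: B3LYP-D3(BJ)/def2-SVP; an ideal gas, 298.15 K, 1 atm; barriers count from the minimum at the reactant end of the path. A Gibbs free energy of activation adds to the electronic barrier the changes in zero-point energy, thermal enthalpy and, times minus the temperature, entropy. For this step the calculation gives 67.3 kcal/mol in electronic energy and 64.3 kcal/mol in free energy: its correction is -3.0 kcal/mol. In the 127 steps counted for this class the median correction is -3.5 kcal/mol, four in five from -4.9 kcal/mol to -2.6 kcal/mol; this step's correction lies inside that range. A margin of 1.4 kcal/mol around the electronic barrier less 3.5 kcal/mol took in at least four in five of these steps: keep it for a further step. The rule's answer for this step is 63.8 kcal/mol, the calculated barrier 64.3 kcal/mol; they part by 0.5 kcal/mol: inside the margin.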